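The ring in which the bonds change has five atoms at the transition state, and the reaction that builds it is `CC(C)/[CH:1]=[S+:7]/[O-:5].C/[CH:9]=[CH:2]/c1ccoc1>>CC(C)[C@@H:1]1[S:7][O:5][C@@H:9](C)[C@@H:2]1c1ccoc1`. Three of those atoms come from `CC(C)/[CH:1]=[S+:7]/[O-:5]`, a sulfine. C1 carries the isopropyl group and one hydrogen and stands in a double bond to S7. S7 carries O5, and the drawing puts a positive charge on S7 and a negative charge on O5. Read along the chain, C1, S7 and O5 make a three-atom unit with a carbon at one end and an oxygen at the other. The remaining two atoms come from `C/[CH:9]=[CH:2]/c1ccoc1`, an alkene drawn trans. C9 carries the methyl group, and C2 carries the furan ring, which comes through unchanged as drawn.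

Now lay the two ends of the three-atom unit on the two alkene carbons. The product `CC(C)[C@@H:1]1[S:7][O:5][C@@H:9](C)[C@@H:2]1c1ccoc1` tells which end goes where: C1 meets C2, the carbon with the furan ring, and O5 meets C9, the carbon with the methyl group. Two bonds form, C1-C2 and O5-C9. C1-S7 drops to a single bond, and C2-C9 drops to a single bond. S7-O5 is drawn single on both sides of the arrow, and the drawn charges on S7 and O5 are gone in the product. No atom leaves, so the product holds every atom of both molecules. Its ring has five members, running C1, S7, O5, C9, C2 and back to C1, with sulfur and oxygen side by side, and C1, C2 and C9 are all stereocentres. The transition state in the calculation is the exo one, and the next question is how high that saddle point stands. Endo and exo go by the alkene's methyl group here, and not by its aryl group.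

Each number in a solvent rests on single points at the gas-phase geometries, in electronic energy at B3LYP-D3(BJ)/def2-SVP, and is set against the gas phase; the barrier is counted from the complex of the two partners; up to 0.5 kcal/mol counts as about the same. The calculation gives this step a barrier of 14.2 kcal/mol in the gas phase. For acetonitrile, the conductor-like model raises the barrier by 1.0 kcal/mol; SMD raises it by 0.8 kcal/mol. For toluene, the conductor-like model raises the barrier by 0.5 kcal/mol; SMD raises it by 0.5 kcal/mol: both count as about the same as in the gas phase. Acetonitrile and toluene leave the barrier about where the other does, 0.5 kcal/mol apart, both in the conductor-like model. By charge is meant the IAO charge. The labelled atoms are C1, S7 and O5 of the sulfine and C2 and C9 of the alkene: C1-C2 and O5-C9 form, and C1-S7 and C2-C9 drop to a single bond. At the transition state the labelled atoms bear 0.50 e less charge, signs aside, than at the reactant end of the path. Of every 100 steps computed alike whose labelled atoms bear over 0.10 e less charge, signs aside, at the transition state, acetonitrile in the conductor-like model lowers the barrier in 31, leaves it about the same in 35 and raises it in 34: this step is one of the 34 with the higher barrier; in SMD acetonitrile raises this step's barrier. A basis as small as def2-SVP describes oxidised sulfur poorly. B3LYP-D3(BJ)/def2-SVP puts this step's gas-phase barrier too low: on the same geometries ωB97M-V/def2-TZVP gives 21.8 kcal/mol.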